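Which bonds have to be made and broken in `CC(=O)O[C:5]1=[CH:3]CCC[C@@H:9]1[N:2]=[N+:6]=[N-:1]>>CC(=O)O[C:5]1=[CH:9]CCC[C@H:3]1[N:1]=[N+:6]=[N-:2]`, and where does its barrier stand?

The step drawn here, read from left to right, is a [3,3]-sigmatropic shift of an allylic azide (Winstein rearrangement). The two sides of this step are mirror images of one molecule, which a drawing without stereo marks does not show: the step is degenerate.

N1-C3 has to be made and N2-C9 has to be broken. The reactant is a six-membered carbocycle with one ring double bond, C5-C3, and three ring methylene groups linking C3 to C9. C5 carries an acetoxy group through its ester oxygen and is bonded to C9 in the ring. C9 is a stereocentre bearing one hydrogen and the azide group, attached through N2; the chain runs N2, N6, N1, with the formal positive charge on N6 and the formal negative charge on N1. C3 bears one hydrogen and no heteroatom. In the product, N1 is the nitrogen bonded to carbon, and that carbon is C3, now a stereocentre bearing one hydrogen; the formal negative charge stands on N2. C5-C3 drops to a single bond and C9-C5 rises to a double bond, and C9 is an alkene carbon bearing one hydrogen.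

One level serves throughout, B3LYP-D3(BJ)/def2-SVP, and the energies are electronic; the zero of every barrier is the reactant at its lowest located minimum; no structure was relaxed in a solvent model: each such model acts on the gas-phase geometries as they are. This step's barrier stands at 26.4 kcal/mol in the gas phase and at 24.1 kcal/mol in a conductor-like polarizable continuum model of acetonitrile: the change of medium shifts the barrier by -2.3 kcal/mol. Taking the 140 counted steps of the class together, the median shift of the barrier is -1.7 kcal/mol; eight of ten lie between -2.6 kcal/mol and -0.7 kcal/mol; this step is not one of the counted; it lies within that span; like most steps that carry a note of their own, this step was left out of the count. Where a further step of this class comes in, take 1.7 kcal/mol off its barrier in the gas phase to estimate the one in the conductor-like model of acetonitrile; the margin that goes with the estimate is 1.0 kcal/mol, the farthest that the span runs from its median; the margin tells how well the one medium's barrier can stand in for the other's, nothing on the continuum model's accuracy; at 1.0 kcal/mol the margin is over half of the median's 1.7 kcal/mol: the rule says which way the barrier shifts rather than how far. For the step at hand, 26.4 kcal/mol less 1.7 kcal/mol gives 24.7 kcal/mol; computed in the conductor-like model of acetonitrile, the barrier is 24.1 kcal/mol; the gap, 0.6 kcal/mol, lies inside the margin; had nothing been taken off, 2.3 kcal/mol would lie between the two.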